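The bonds to make and break can be read off the reaction as drawn: `C[Si](C)(C)C[CH2:2][CH2:7][O:6][CH:8]=[O:3]>>C[Si](C)(C)C[CH:2]=[CH2:7].[O:6]=[CH:8][OH:3]`. As drawn, from left to right, this step is an ester pyrolysis (syn elimination of an acid from a carboxylic or carbonic ester).

Two bonds break and one forms: H2-C2 and C7-O6 break, H2-O3 forms. H2 starts on C2 and ends on O3, and C2 and O3 are not bonded to each other in the reactant.

The reactant is a single neutral formate ester. Its alcohol part is a chain of three carbons. C7 carries O6 and two hydrogens. C2 carries H2, one other hydrogen, C7 and an unlabelled methylene carbon, and that methylene carbon carries the trimethylsilyl group. Silicon and its three methyl groups are outside the named atoms, and none of their bonds changes. The acid part is the formyl group: C8 carries its own hydrogen, a single bond to O6 and a double bond to O3. O6 is the ester oxygen, bonded to C7 and C8, and O3 is the carbonyl oxygen, bonded to C8 alone. The hydrogen on C8 stays where it is through the whole step.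

At the saddle point the reacting atoms form a ring of six atoms: H2, C2, C7, O6, C8 and O3.

Two neutral molecules come out. One is allyltrimethylsilane, where C2-C7 rises to a double bond, C2 now bears a single hydrogen and C7 is a terminal methylene. The other is formic acid, where O6-C8 rises to a double bond, C8-O3 drops to a single bond and O3 now bears the former H2.

Counted from the reactant at its lowest located minimum: electronic energies, gas phase, geometries from B3LYP-D3(BJ)/def2-SVP throughout. -1.7 kcal/mol: by so much this step's barrier moves from B3LYP-D3(BJ)/def2-SVP, 49.3 kcal/mol, to B3LYP-D3(BJ)/def2-TZVP, 47.6 kcal/mol. Its class, 151 steps computed alike, has a median of -1.1 kcal/mol for that change, with eight of ten from -1.7 kcal/mol to 0.0 kcal/mol: this step lies at the lower edge of that span. What to allow for on a next step of this class computed alike: 1.1 kcal/mol around the barrier at B3LYP-D3(BJ)/def2-SVP with the class's median added, as in eight of ten or more of these steps. For this step too the sum came within the allowance: 48.2 kcal/mol, 0.6 kcal/mol from its barrier at B3LYP-D3(BJ)/def2-TZVP; with nothing added the two barriers lie 1.7 kcal/mol apart; this step is itself among the 151 steps counted.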